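A: The forecaster saw the structures and the bonds that change. It saw no computed energy and no computed length. The reaction as drawn is `Cc1nc(sc1)NC(c1cccc(O[c:5]2[cH:3][cH:9]ccc2C)c1)=O.[C:2](F)(F)F>>[C@@H:3]1([CH:9]=CC=C([C:5]1Oc1cccc(C(Nc2nc(cs2)C)=O)c1)C)[C:2](F)(F)F`.

B: What kind of step is that?

A: The drawing shows an addition of a small carbon radical to a ring carbon of a six-membered aromatic ring.

B: Which atoms take part?

A: C2 is the radical carbon of the trifluoromethyl radical, and C3 is a ring carbon bearing a hydrogen. C5, next to C3, carries the aryloxy oxygen, and C9 is the other ring neighbour of C3. C3-C2 forms, and it is the one new bond. In the product C3 holds the trifluoromethyl group and its hydrogen, while C5-C3 and C3-C9 are drawn as single bonds. The product is drawn with its unpaired electron on C5.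

B: How did the forecaster reason toward a barrier?

A: The forecaster reasoned that the trifluoromethyl radical was reactive and strongly electrophilic. It thought the substituted ring would be a good partner for that radical. It expected only a very small electronic barrier.

B: Then what should make up the free-energy barrier?

A: The forecaster argued that entropy should supply the bulk of it. Two separated species would have to come together and give up translational and rotational freedom.

B: And the transition state?

A: The forecaster judged that forming the carbon-carbon bond would more than repay what the ring gave up. It expected an early transition state with C3 only beginning to pyramidalize. The forming bond should remain long there.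

B: Now the calculation. How high is the barrier?

A: The scale is gas-phase free energy (298 K, 1 atm, Grimme's treatment of low modes), from the isolated molecules. The origin of energies and coordinates is OrbMol v2, a neural network potential. The step comes out with a 15.4 kcal/mol barrier. The blind guess of 10.0 kcal/mol for the barrier lay 5.4 kcal/mol too low. The barrier rests on one starting conformer.

B: And the energy of the step as a whole?

A: Here the computation finds a -9.7 kcal/mol reaction energy, between the separated, relaxed molecules of the two sides.

B: How do the ring bonds at C3 look?

A: The first pair of values is C5-C3 at 1.38 Å in the path's first minimum and C3-C9 at 1.39 Å at the reactant end of the path. Then come C5-C3 at 1.41 Å at the transition state and C3-C9 at 1.41 Å in the transition state. The third picture has C5-C3 at 1.50 Å at the path's end and C3-C9 at 1.50 Å at the product end of the path.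

B: What does the new bond measure?

A: The computed geometry gives C3-C2 measuring 1.54 Å at the path's product end. Its partner value is C3-C2 at 2.19 Å at the saddle. The forecast of 2.32 Å for C3-C2 came out 0.13 Å too long. The potential stands in for ωB97M-V with def2-TZVPD. A fit to DFT on similar steps raised the energy of the separated reactants by four tenths of a kcal/mol.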